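`N#C[C:3]1=[C:5](c2ccc(Cl)cc2)[C@H:9]2O[C@@H:6]1[CH:1]=[CH:4]2`

In the reactant, C3 carries the cyano group and C5 carries the chlorophenyl ring, and a double bond joins these two carbons. C3 is bonded to the bridgehead carbon C6, and C5 to the bridgehead carbon C9. An oxygen atom links C6 and C9. The other bridge between them is made of C1 and C4, which share a second double bond. The step as drawn is `N#C[C:3]1=[C:5](c2ccc(Cl)cc2)[C@H:9]2O[C@@H:6]1[CH:1]=[CH:4]2>>N#C[C:3]#[C:5]c1ccc(Cl)cc1.o1[cH:9][cH:4][cH:1][cH:6]1`.

As drawn, from left to right, this step is a retro-Diels-Alder loss of an alkyne from a 7-oxanorbornadiene to a furan.

Two bonds break, C9-C5 and C6-C3. In the products, C3 and C5 sit in the alkyne with a triple bond between them, and the furan ring holds C9, C4, C1, C6 and the oxygen atom.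

The forecaster reasoned that both bonds would go in a single pericyclic event, and it expected one transition state with no intermediate. The forecaster argued that the cyano group at C3 should take up electron density better than the aryl ring at C5 could. It expected positive character to collect on the oxygen bridge and the remaining ring carbons. It therefore expected C6-C3 to be the longer bond at the transition state and to break earlier, with C9-C5 lagging behind. The forecaster judged that the transition state would be central, with the new ring and the triple bond only partly developed. The forecaster thought that the cyano and aryl groups would polarize the transition state and lower the barrier somewhat.

Does the path run in one stage? The blind forecast that the path would run in one stage holds: the path has a single stage.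

Along the path, C9-C5 and C6-C3 are the bonds to watch. Unless something else is named, an energy here is an electronic energy at B3LYP-D3(BJ)/def2-SVP in the gas phase, and a barrier is counted from the minimum at the reactant end of the path. Charges are IAO charges and bond orders are Wiberg bond orders in the IAO basis.

Where does the transition state lie? The transition state lies at 45% of the stretch of the path in which the bonds change. The atoms to read there are those of C9-C5 and C6-C3: 45% into the stretch of the path in which the bonds change, the electronic energy at B3LYP-D3(BJ)/def2-SVP in the gas phase stands at 33.1 kcal/mol above the minimum at the reactant end of the path; C9-C5 is 2.07 Å long (bond order 0.44), C6-C3 is 2.26 Å long (0.32). The blind forecast that the transition state would be central does not hold: judged by how far the bond changes have come, the transition state is late.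

How high is the barrier? The calculation arrives at a barrier of 39.9 kcal/mol in electronic energy above the minimum at the reactant end of the path at ωB97M-V/def2-TZVP//B3LYP-D3(BJ)/def2-SVP in the gas phase. The path itself has a barrier of 33.1 kcal/mol in electronic energy above the minimum at the reactant end of the path at B3LYP-D3(BJ)/def2-SVP in the gas phase. The blind forecast of 28.0 kcal/mol for the barrier in electronic energy above the minimum at the reactant end of the path at B3LYP-D3(BJ)/def2-SVP in the gas phase lies 5.1 kcal/mol under the calculated value.

Do C6-C3 and C9-C5 change together or one after the other? C6-C3 is half changed at 34% of the stretch of the path in which the bonds change, and C9-C5 is half changed at 43% of that stretch. Concerning the sequence, the blind forecast that C6-C3 would change before C9-C5 along the path has the numbers leaning its way: they put C6-C3 ahead, though not by enough on every measure for a firm call.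

Then C9-C5 and C6-C3 come up once more: 96% into the stretch of the path in which the bonds change, the electronic energy at B3LYP-D3(BJ)/def2-SVP in the gas phase stands at 21.7 kcal/mol above the minimum at the reactant end of the path; C9-C5 is 2.65 Å long (bond order 0.06), C6-C3 is 2.75 Å long (0.04). The point at 96% of that stretch is not the path's end: its energy stands 14.4 kcal/mol above the minimum at the product end of the path. The step has a reaction energy in electronic energy between the minima at the two ends of the path at B3LYP-D3(BJ)/def2-SVP in the gas phase that comes to 7.3 kcal/mol.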